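In `[BH3-:5][NH3+:9].Fc1ccc([C:6](C2CC2)=[O:7])cc1>>[BH2:5][NH2:9].Fc1ccc([C@H:6](C2CC2)[OH:7])cc1` the bonds H9-O7 and H5-C6 have to form, and the bonds H9-N9 and B5-H5 have to break. The step drawn here, read from left to right, is a transfer of two hydrogens from an amine borane to a carbonyl group.

Which atoms take part? Six of them do: B5, N9, H5, H9, C6 and O7. The fluorine atom and the atoms of both rings stand outside the list of bonds that change.

Which molecule gives up the two hydrogens? The amine borane `[BH3-:5][NH3+:9]` does. Its boron atom B5 is joined to the nitrogen atom N9. B5 bears three hydrogens, H5 among them, and carries the formal negative charge. N9 also bears three hydrogens, H9 among them, and carries the formal positive charge.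

Which molecule takes them up? The ketone `[O:7]=[C:6](c1ccc(F)cc1)C1CC1` does. Its carbonyl carbon C6 is double-bonded to O7 and has three neighbours as drawn. Besides O7, these are a carbon of the cyclopropyl ring, a ring of three carbons, and a carbon of a benzene ring that carries the fluorine atom para to C6. Neither C6 nor O7 bears a hydrogen here.

Where does each hydrogen end up? The hydrogen on boron, H5, ends up on the carbon C6. The hydrogen on nitrogen, H9, ends up on the oxygen O7. C6-O7 drops to a single bond.

What is new in the products? The secondary alcohol `[OH:7][C@H:6](c1ccc(F)cc1)C1CC1` has four neighbours on C6, now a stereocentre drawn in one configuration, with the former H5 as the new one, and O7 bears the former H9. The other product, `[BH2:5][NH2:9]`, is drawn without formal charges, and B5 and N9 each bear two hydrogens.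

The geometries come from B3LYP-D3(BJ)/def2-SVP; the barriers, electronic energies in the gas phase, count from the separated molecules. At M06-2X/def2-TZVP this step's barrier is 7.1 kcal/mol, at ωB97M-V/def2-TZVP 8.9 kcal/mol: a move by +1.8 kcal/mol. In its class, 41 steps computed alike, the same change comes to +2.1 kcal/mol in the median and to between +1.7 kcal/mol and +2.3 kcal/mol in eight of ten: this step lies inside that span. What to allow for on a next step of this class computed alike: 0.4 kcal/mol around the barrier at M06-2X/def2-TZVP with the class's median added, as in eight of ten or more of these steps. For this step the sum is 9.2 kcal/mol and the barrier at ωB97M-V/def2-TZVP 8.9 kcal/mol: 0.3 kcal/mol apart, within the allowance; without the median added the miss is 1.8 kcal/mol; this step is one of the 41 steps counted.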